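The bromo member: `Br[C:1]#[N+:8][O-:9].CO[C:5]1=[CH:7]CCCC1=O>>CO[C@:5]12C(=O)CCC[C@H:7]1[O:9][N:8]=[C:1]2Br`. The cyano member: `N#C[C:1]#[N+:8][O-:9].CO[C:5]1=[CH:7]CCCC1=O>>CO[C@:5]12C(=O)CCC[C@H:7]1[O:9][N:8]=[C:1]2C#N`. One class holds both reactions shown: taken from left to right as drawn, either one is a 1,3-dipolar cycloaddition of a nitrile oxide to an alkene.

The alkene partner is the same in the bromo member and the cyano member: a six-membered ring ketone. The ring carbon beside the ketone carbon, C5, carries a methoxy group and is double-bonded to C7, a ring carbon with one hydrogen. The other molecule on the left-hand side is a nitrile oxide, a short chain of C1, N8 and O9, with a plus charge on N8 and a minus charge on O9. The right-hand side of each reaction holds one molecule with two rings: a new five-membered ring of C1, N8, O9, C7 and C5 shares the C5-C7 bond with the six-membered ring. Two bonds form, C1-C5 and O9-C7. C5-C7 drops to a single bond. C1-N8 is a triple bond on the left and a double bond on the right. N8 and O9 carry no formal charge on the right. No pair of atoms bonded on the left-hand side is parted on the right-hand side. The one group changed is the substituent on C1: a bromine atom in the bromo member, a cyano group, bonded through its carbon, in the cyano member. On both sides it sits directly on C1, one of the atoms whose bonds change.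

Which member has the lower, that is the more negative, reaction energy is said only for differences above 1.0 kcal/mol; the four numbers rest on the structures optimised at B3LYP-D3(BJ)/def2-SVP; either member's reaction energy is a difference between the separate, relaxed molecules of the two sides: right-hand side less left-hand side; what is compared throughout is the electronic reaction energy in the gas phase. Taken at B3LYP-D3(BJ)/def2-SVP, the reaction energy is -40.5 kcal/mol in the bromo member's case and -34.3 kcal/mol in the cyano member's; the two differ by 6.2 kcal/mol, with the bromo member the lower. The bromo member's reaction energy at B3LYP-D3(BJ)/def2-TZVP amounts to -36.8 kcal/mol, the cyano member's to -30.7 kcal/mol; the bromo member's reaction energy is the lower of the two, by 6.1 kcal/mol. The difference, the cyano member's reaction energy less the bromo member's, is itself a reaction energy: that of a formal exchange, the cyano member's reaction run forwards and the bromo member's run backwards. As the level changes, the bromo member's reaction energy shifts by +3.7 kcal/mol, the cyano member's by +3.6 kcal/mol; that takes the difference from +6.2 kcal/mol to +6.1 kcal/mol: a change of 0.1 kcal/mol. For 865 pairs from 961 reactions of the class, the median sizes are 4.4 kcal/mol for the shift of a reaction energy and 0.5 kcal/mol for the change of a difference; in eight pairs out of ten the change stays at 0.9 kcal/mol or less; a lower member can be named at B3LYP-D3(BJ)/def2-SVP in 624 pairs: at B3LYP-D3(BJ)/def2-TZVP the same member is lower in 541, the other in none, and the call is too close in 83; that count includes this pair. If the pair is a new one of this class, the difference at B3LYP-D3(BJ)/def2-TZVP can be put equal to the one at B3LYP-D3(BJ)/def2-SVP, a rule that is off by 0.9 kcal/mol or less eight times out of ten; the ranking is kept in 541 of 624 ranked pairs; for a single reaction energy the median shift is 4.4 kcal/mol, two times the difference's 0.5 kcal/mol or more; the accuracy of either level is not what these counts test. The rule, applied to this pair, misses by 0.1 kcal/mol, within the 0.9 kcal/mol allowed; at B3LYP-D3(BJ)/def2-SVP as at B3LYP-D3(BJ)/def2-TZVP, the lower reaction energy belongs to the bromo member.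

How often such an estimate holds was counted on some computed cases of the class; for further cases it may hold less often.

On the same geometries the more reliable ωB97M-V/def2-TZVP gives reaction energies of -48.8 kcal/mol for the bromo member and -45.3 kcal/mol for the cyano member.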